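Bonds to make and break in `[BH3-:1][NH3+:5].COC[C:7](c1ccncc1)=[O:9]>>[BH2:1][NH2:5].COC[C@@H:7](c1ccncc1)[OH:9]`: H5-O9 and H1-C7 form, H5-N5 and B1-H1 break. The step drawn here, read from left to right, is a transfer of two hydrogens from an amine borane to a carbonyl group.

The amine borane `[BH3-:1][NH3+:5]` consists of one boron and one nitrogen joined to each other, drawn with a formal minus on B1 and a formal plus on N5. B1 carries three hydrogens, H1 among them, and N5 carries three hydrogens, H5 among them. Hydrogen is the sole substituent at both ends, and this partner holds no carbon at all.

The other partner is the ketone `COC[C:7](=[O:9])c1ccncc1`. Its carbonyl carbon C7 is double-bonded to O9 and has two other neighbours. One is a methylene carbon carrying a methoxy group, so the ether oxygen is separated from C7 by that methylene carbon. The other is a ring carbon of a pyridine. That ring has six atoms, and its nitrogen stands opposite the carbon of attachment. C7 bears no hydrogen as drawn, and C7 is the sole neighbour of O9.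

Now the account of the step. H1 leaves B1 and ends on C7, while H5 leaves N5 and ends on O9. Both hydrogens cross in the same step, which makes two bonds formed and two broken. C7-O9 drops to a single bond. C7 ends with four neighbours: the former H1, O9, the methylene carbon and the ring carbon. The product `COC[C@H:7]([OH:9])c1ccncc1` is a secondary alcohol, drawn with a defined configuration at C7, and H5 is its hydroxyl hydrogen. The other product, `[BH2:1][NH2:5]`, keeps B1 and N5 joined, with two hydrogens on each and no formal charges in the drawing. The drawing has a single line between B1 and N5 on both sides. The methoxy group and the pyridine ring carry through unchanged as drawn.

Counted from the complex of the two partners, the energies are electronic, at B3LYP-D3(BJ)/def2-SVP in the gas phase; how far a bond has come is measured by the share made of its change in Wiberg bond order from end to end of the path. 13.0 kcal/mol is the barrier, -13.7 kcal/mol the reaction energy. At the saddle point H5-O9 measures 1.35 Å (bond order 0.30), H1-C7 measures 1.40 Å (bond order 0.41), H5-N5 measures 1.16 Å (bond order 0.59) and B1-H1 measures 1.37 Å (bond order 0.51). There the four forming and breaking bonds have come 38% of their way on the mean; in its class, 235 steps computed alike, the median is 38% and eight of ten lie between 34% and 40%: this step lies inside that span. Up to a reaction energy of -17.5 kcal/mol, their median, these steps make up the more downhill half, with saddle points at a median of 36%; the other half at 39%: in this class the bonds have come less far at the saddle points of the more downhill steps; this step is of the less downhill half. Over 167 classes computed alike the classes' saddle points lie at a median of 26% in the most downhill third of the classes, by their median reaction energies (-107.9 kcal/mol to -35.0 kcal/mol), of 39% in the middle third and of 51% in the third at the uphill end (-7.8 kcal/mol to +38.4 kcal/mol); this step's class, at -17.5 kcal/mol, stands in the middle third; for related steps textbooks know this direction, the more downhill the earlier the saddle point, as the Hammond postulate. Eight of ten or more of the steps of this step's class keep within 4 points of its median; allow for as much on a next step of the class; less far the more downhill that next step is.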